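`COC(=O)[N-:1]/[N+:4](C)=[N:7]/C.FC(F)(F)[C:2]#[CH:9]>>COC(=O)[N:1]1[N:4](C)[N:7](C)[C:2](C(F)(F)F)=[CH:9]1`

`COC(=O)[N-:1]/[N+:4](C)=[N:7]/C.CS[C:2]#[CH:9]>>COC(=O)[N:1]1[N:4](C)[N:7](C)[C:2](SC)=[CH:9]1`

The two reactions drawn here belong to one class: read from left to right, each is a 1,3-dipolar cycloaddition of an azimine to an alkyne.

The single change between the two structures is the group on C2: a trifluoromethyl group in the trifluoromethyl member, and a methylthio group, bound through its sulfur, in the methylthio member. That group sits directly on a reacting atom: C2 is one end of the alkyne and takes on a new bond.

Everything else on the page is shared. The azimine is a chain of three nitrogens. N1 carries the methoxycarbonyl group and a formal negative charge; N4, in the middle, carries a methyl group and a formal positive charge; N7 carries the other methyl group and is double-bonded to N4. The alkyne is terminal: C9 holds a hydrogen, and C2 holds the varied group.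

In both members, two new bonds form: N7-C2 at one end of the azimine and N1-C9 at the other. No bond breaks as drawn. N7-N4 drops to a single bond, and C2-C9, a triple bond in the alkyne, is a double bond in the product.

Both products are neutral five-membered rings of three nitrogens and two carbons, running N1, N4, N7, C2, C9 around the ring. The varied group stays on C2, now a ring carbon bonded to N7 and double-bonded to C9.

One set of geometries, from B3LYP-D3(BJ)/def2-SVP, serves both levels; which barrier is the lower is said only for gaps over 1.0 kcal/mol; the kind of energy and the medium stay the same throughout: electronic energy, in the gas phase; the zero of both barriers is the separated molecules.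

The trifluoromethyl member comes to a barrier of 6.7 kcal/mol at M06-2X/def2-TZVP, the methylthio member to one of 10.3 kcal/mol; between the two lies a gap of 3.6 kcal/mol, the trifluoromethyl member being the lower.

At ωB97M-V/def2-TZVP the calculation gives 6.0 kcal/mol for the trifluoromethyl member and 9.5 kcal/mol for the methylthio member; the trifluoromethyl member's is the lower by 3.5 kcal/mol.

Set against M06-2X/def2-TZVP, ωB97M-V/def2-TZVP moves the trifluoromethyl member's barrier by -0.7 kcal/mol and the methylthio member's by -0.8 kcal/mol; with its sign, as the methylthio member's barrier less the trifluoromethyl member's, the gap reads +3.6 kcal/mol and then +3.5 kcal/mol: a move of 0.1 kcal/mol.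

With 570 pairs of 377 reactions of this class counted, the same change of level moves a barrier by 1.0 kcal/mol in the median and a pair's gap by 0.4 kcal/mol, sizes without sign; eight of ten gaps move by 0.8 kcal/mol or less; counted over the 402 pairs whose gap is called at M06-2X/def2-TZVP: the same order at ωB97M-V/def2-TZVP in 358, the other order in none, too close to call in 44; this pair is one of those counted.

If a further pair of this class is in question, the gap at ωB97M-V/def2-TZVP is usually found within 0.8 kcal/mol of the gap at M06-2X/def2-TZVP; a barrier by itself moves by 1.0 kcal/mol in the median, at least twice as far as a gap (0.4 kcal/mol); what is counted is what the change of level does to a pair's gap, not the error of either level.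

With 0.1 kcal/mol, the move of this pair's gap lies within the allowance of 0.8 kcal/mol; the pair's order holds: the trifluoromethyl member has the lower barrier at M06-2X/def2-TZVP and at ωB97M-V/def2-TZVP.

How often such an estimate holds was counted on some computed cases of the class; for further cases it may hold less often.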